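What sits on the reacting atoms? The reaction as drawn is `CC[C:2](=O)[N:9](C)/[CH:8]=[N:1]/c1cccc(C#N)c1>>CC[C:2](=O)[N:1](c1cccc(C#N)c1)/[CH:8]=[N:9]/C`. In the reactant, C2 is the carbonyl carbon of a propanoyl group and is bonded to N9, which also bears a methyl group. N9 is bonded to C8, a carbon bearing one hydrogen, and C8 is double-bonded to N1, which bears an aryl ring with a cyano group. Which bonds must change? C2-N1 forms and C2-N9 breaks, N9-C8 rises to a double bond, and C8-N1 drops to a single bond. The step drawn here, read from left to right, is a 1,3-shift of an acyl group between the two nitrogens of an amidine.

What would such a shift cost? The forecaster pictured N1, C2, N9 and C8 all drawing close in one tight arrangement. It reasoned that the lone pair on N1 would have to reach around to C2 while C2-N9 stretched. It expected the nitrogens to twist out of conjugation, and it expected the cyano-substituted ring to hold part of that lone pair. The forecaster concluded that all of this would push the barrier up. And the two ends of the step? The forecaster reasoned that the methyl group should serve the amide well in the reactant. It expected the aryl ring in the product to compete with the carbonyl for the nitrogen lone pair. It thought these effects would largely cancel. It expected the product to lie downhill because the aryl group would be better accommodated on a trigonal amide nitrogen.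

Before any barrier can be quoted, its terms have to be fixed: unless the sentence names something else, read every energy as electronic energy at ωB97M-V/def2-TZVP on geometries from B3LYP-D3(BJ)/def2-SVP in the gas phase and every barrier as measured from the reactant at its lowest located minimum. How high does the saddle point stand? The calculation places it at a 40.5 kcal/mol barrier at ωB97M-V/def2-TZVP//B3LYP-D3(BJ)/def2-SVP in the gas phase, in electronic energy, above the reactant at its lowest located minimum. The blind forecast of 34.0 kcal/mol for the barrier in electronic energy above the reactant at its lowest located minimum at ωB97M-V/def2-TZVP//B3LYP-D3(BJ)/def2-SVP in the gas phase proved 6.5 kcal/mol too low.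

Is bare electronic energy the right quantity to quote? With the zero-point term included, the step faces a 38.6 kcal/mol barrier at ωB97M-V/def2-TZVP//B3LYP-D3(BJ)/def2-SVP in the gas phase, in electronic energy with zero-point energy, above the reactant at its lowest located minimum. The enthalpy of activation is the difference in heat content between the saddle point and the reactant, with zero-point and thermal vibrational energy included. Its value comes out as a 38.6 kcal/mol barrier at ωB97M-V/def2-TZVP//B3LYP-D3(BJ)/def2-SVP in the gas phase, in enthalpy, above the reactant at its lowest located minimum. And in free energy? The calculation arrives at a 38.3 kcal/mol barrier at ωB97M-V/def2-TZVP//B3LYP-D3(BJ)/def2-SVP in the gas phase, in free energy (harmonic, 1 atm), above the reactant at its lowest located minimum. Do the low modes need separate care? Their treatment yields a 38.5 kcal/mol barrier at ωB97M-V/def2-TZVP//B3LYP-D3(BJ)/def2-SVP in the gas phase, in free energy (low modes after Grimme, 1 atm), above the reactant at its lowest located minimum. What of the standard state? The two treatments then stand at a 38.3 kcal/mol barrier at ωB97M-V/def2-TZVP//B3LYP-D3(BJ)/def2-SVP in the gas phase, in free energy (harmonic, 1 M), above the reactant at its lowest located minimum and a 38.5 kcal/mol barrier at ωB97M-V/def2-TZVP//B3LYP-D3(BJ)/def2-SVP in the gas phase, in free energy (low modes after Grimme, 1 M), above the reactant at its lowest located minimum.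

From where is the climb counted? A second starting point exists, and from it the calculation counts a 36.7 kcal/mol barrier at ωB97M-V/def2-TZVP//B3LYP-D3(BJ)/def2-SVP in the gas phase, in electronic energy, above the minimum at the reactant end of the path.

Where does the step lead? The calculation finds a 5.0 kcal/mol reaction energy at ωB97M-V/def2-TZVP//B3LYP-D3(BJ)/def2-SVP in the gas phase, in electronic energy, between the reactant and the product, each at its lowest located minimum. The blind forecast of -2.0 kcal/mol for the reaction energy in electronic energy between the reactant and the product, each at its lowest located minimum at ωB97M-V/def2-TZVP//B3LYP-D3(BJ)/def2-SVP in the gas phase proved 7.0 kcal/mol too low. The path has a 4.8 kcal/mol reaction energy at ωB97M-V/def2-TZVP//B3LYP-D3(BJ)/def2-SVP in the gas phase, in electronic energy, between the minima at the two ends of the path. Another level gives a 5.6 kcal/mol reaction energy at B3LYP-D3(BJ)/def2-SVP in the gas phase, in electronic energy, between the minima at the two ends of the path.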